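The bond that has to be made in `C/[C:4](=[N:3]\C1CC1)[N-:6][N+:1]#[C:9]c1ccc(C#N)cc1>>C[c:4]1[n:3](C2CC2)[c:9](-c2ccc(C#N)cc2)[n:1][n:6]1` is C9-N3; as drawn, none has to be broken. As drawn, from left to right, this step is a ring closure of an N-imidoyl nitrile imine to a 4H-1,2,4-triazole.

The reactant is an open chain of five atoms, running N3, C4, N6, N1, C9. At one end stands N3, an imine nitrogen that is double-bonded to C4 and carries a cyclopropyl group. C4 carries a methyl group and is singly bonded to N6. N6 bears a formal negative charge and is joined to N1, which bears a formal positive charge and is triply bonded to C9. At the other end stands C9, which carries a phenyl ring with a cyano group at the para position.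

The product has a new five-membered ring of two carbons and three nitrogens, closed by C9-N3. C4-N3 drops to a single bond, N6-C4 rises to a double bond, and C9-N1 changes from the triple bond of the reactant to a double bond. N3 now has three single bonds, to the cyclopropyl group, C4 and C9. N1 and N6 are neighbours in the ring, and neither bears a substituent or a formal charge.

Harmonic frequencies, geometries and energies all come from B3LYP-D3(BJ)/def2-SVP, gas phase; both barriers are heights above the reactant at its lowest located minimum; throughout this class one molecule passes through the saddle point. A barrier with zero-point energy is the electronic barrier plus the change in the energy that vibrations retain at absolute zero. With zero-point energy the barrier of this step reads 4.6 kcal/mol, in electronic energy 4.9 kcal/mol: they differ by the correction, -0.3 kcal/mol. Over 65 counted steps of the class: a median correction of -0.5 kcal/mol, -0.6 kcal/mol to -0.4 kcal/mol for four in five; this step's correction lies over that range. An estimate for a further step of the class: its electronic barrier with 0.5 kcal/mol taken off, give or take 0.1 kcal/mol; at least four counted steps in five bear that out. Here: 4.9 kcal/mol less 0.5 kcal/mol leaves 4.4 kcal/mol, against 4.6 kcal/mol computed: 0.2 kcal/mol apart, outside the margin.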